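The bonds to be made and broken are read from `CC(=O)N(C)c1cn[c:1]([N:4]=[N+:2]=[N-:6])[n:5]c1>>CC(=O)N(C)c1cn[c:1]2[n:4][n:2][n:6][n:5]2c1`: N5-N6 is the new one.

The step drawn here, read from left to right, is an azide-tetrazole ring closure.

The drawing marks no bond as broken. The reactant is a pyrimidine, a six-membered ring of four carbons and two nitrogens, with C1 standing between N5 and the unlabelled ring nitrogen. C1 carries no hydrogen; its substituent is the azide chain, joined through N4, with N2 in the middle and N6 at the end. That chain bears a formal positive charge on N2 and a formal negative charge on N6. C1-N4 is drawn as a single bond and N2-N6 as a double bond. N5 has two neighbours, C1 and a ring carbon bearing hydrogen, while N6 has N2 alone. The ring carbon opposite C1 bears an amide nitrogen that holds a methyl group and an acetyl group. The product is a fused bicycle with no formal charges. N5-N6 closes a five-membered tetrazole ring of C1, N4, N2, N6 and N5, which shares C1 and N5 with the six-membered ring. N5 has three neighbours here, and N6 has two, N2 and N5.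

A reaction energy is the difference between the reactant and the product, each at its lowest located minimum; the two levels differ in how the energy is computed, not in the structures: the geometries are those of B3LYP-D3(BJ)/def2-SVP; electronic energies in the gas phase are used throughout. The reaction energy of this step is 5.9 kcal/mol at B3LYP-D3(BJ)/def2-SVP, 1.0 kcal/mol at ωB97M-V/def2-TZVP, a shift of -4.9 kcal/mol. For this class (401 counted steps), the same change of level shifts the reaction energy by -5.7 kcal/mol in the median, by -6.2 kcal/mol to -5.1 kcal/mol in eight of ten; among those counted, this step lies over that span. With a further step of this class in hand, the class's rule gives that step's reaction energy at ωB97M-V/def2-TZVP as the one at B3LYP-D3(BJ)/def2-SVP less 5.7 kcal/mol, with a margin of 0.6 kcal/mol (how far that span reaches from its median); it is the shift's spread that the margin measures: how near either level comes to the true value is another matter. Worked on this step, 5.9 kcal/mol less 5.7 kcal/mol makes 0.2 kcal/mol, against 1.0 kcal/mol at ωB97M-V/def2-TZVP; the difference, 0.8 kcal/mol, is outside the margin.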